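Look at the drawing first: `N#C[C:11]1=[C:2](C#N)[C@@:10]2(C3CCC3)[CH:4]=[CH:1][C@@H:7]1[CH2:5][CH2:9]2>>N#C[c:11]1[c:2](C#N)[c:10](C2CCC2)[cH:4][cH:1][cH:7]1.[CH2:5]=[CH2:9]`. C10 is a bridgehead carbon and carries a cyclobutyl group, while C7, the other bridgehead, carries a hydrogen. The two cyano groups stand on the double bond C2-C11, with C2 bonded to C10 and C11 bonded to C7. A second double bond, C1-C4, links the same two bridgeheads on another side, through C4 on C10 and C1 on C7. The third bridge is the two-carbon piece C5-C9, with C9 on C10 and C5 on C7. As drawn, C10-C9 and C7-C5 break, ethylene leaves, and the remaining ring ends up as a benzene ring bearing both cyano groups and the cyclobutyl group.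

As drawn, from left to right, this step is a retro-Diels-Alder loss of an alkene from a bicyclooctadiene to an arene.

How high is the barrier for this step? From which point is it counted? What becomes of the number when the method for the energy changes, or when a solvent surrounds the molecule? And where does the step end up in energy?

Energies are given in electronic energy at ωB97M-V/def2-TZVP//B3LYP-D3(BJ)/def2-SVP in the gas phase, unless something else is named, and a barrier is counted from the reactant at its lowest located minimum. For the loss of ethylene from `N#CC1=C(C#N)[C@@]2(C3CCC3)C=C[C@@H]1CC2`, the calculation finds a 35.2 kcal/mol barrier in electronic energy above the reactant at its lowest located minimum at ωB97M-V/def2-TZVP//B3LYP-D3(BJ)/def2-SVP in the gas phase.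

One molecule goes in, so the count starts from that molecule. The minimum at the reactant end of the path is a starting point of its own, and there the calculation has a 35.2 kcal/mol barrier in electronic energy above the minimum at the reactant end of the path at ωB97M-V/def2-TZVP//B3LYP-D3(BJ)/def2-SVP in the gas phase.

Now leave the structures alone and change the method for the energy. Keeping the structures of the saddle point and of the minima on both sides as B3LYP-D3(BJ)/def2-SVP gave them, the barrier in electronic energy above the reactant at its lowest located minimum in the gas phase is 28.8 kcal/mol at B3LYP-D3(BJ)/def2-SVP, 32.6 kcal/mol at M06-2X/6-311+G(d,p), 34.9 kcal/mol at PBE0-D3(BJ)/def2-SVP, 32.6 kcal/mol at PBE0-D3(BJ)/def2-TZVP and 35.2 kcal/mol at ωB97M-V/def2-TZVP. Taking the shifts one at a time, going from B3LYP-D3(BJ)/def2-SVP to M06-2X/6-311+G(d,p)//B3LYP-D3(BJ)/def2-SVP, in electronic energy in the gas phase, raises the barrier, counted from the reactant at its lowest located minimum, by 3.8 kcal/mol. Next in line, going from B3LYP-D3(BJ)/def2-SVP to PBE0-D3(BJ)/def2-SVP//B3LYP-D3(BJ)/def2-SVP, in electronic energy in the gas phase, raises the barrier, counted from the reactant at its lowest located minimum, by 6.1 kcal/mol. For the last of these comparisons, going from B3LYP-D3(BJ)/def2-SVP to PBE0-D3(BJ)/def2-TZVP//B3LYP-D3(BJ)/def2-SVP, in electronic energy in the gas phase, raises the barrier, counted from the reactant at its lowest located minimum, by 3.8 kcal/mol.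

Two solvents come last, each treated in two ways. With the first solvent, going from the gas phase to a conductor-like polarizable continuum model of acetonitrile at B3LYP-D3(BJ)/def2-SVP, in electronic energy, lowers the barrier, counted from the reactant at its lowest located minimum, by 1.1 kcal/mol, and going from the gas phase to the SMD (solvation model based on density) continuum model of acetonitrile at B3LYP-D3(BJ)/def2-SVP, in electronic energy, moves the barrier, counted from the reactant at its lowest located minimum, by 0.5 kcal/mol, which counts as about the same. With the second, going from the gas phase to a conductor-like polarizable continuum model of toluene at B3LYP-D3(BJ)/def2-SVP, in electronic energy, moves the barrier, counted from the reactant at its lowest located minimum, by 0.6 kcal/mol, which counts as about the same, and going from the gas phase to the SMD (solvation model based on density) continuum model of toluene at B3LYP-D3(BJ)/def2-SVP, in electronic energy, moves the barrier, counted from the reactant at its lowest located minimum, by 0.2 kcal/mol, which counts as about the same.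

That leaves the far end of the step, with the benzene ring and ethylene formed. One calculation gives a -2.9 kcal/mol reaction energy in electronic energy between the minima at the two ends of the path at B3LYP-D3(BJ)/def2-SVP in the gas phase. Another gives a 1.3 kcal/mol reaction energy in electronic energy between the minima at the two ends of the path at ωB97M-V/def2-TZVP//B3LYP-D3(BJ)/def2-SVP in the gas phase.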